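The bonds to make and break in `CC(C)Oc1ccc([CH2:4][c:2]2[n:7][o:6][c:3](=O)[o:1]2)cc1>>CC(C)Oc1ccc([CH2:4][N:7]=[C:2]=[O:1])cc1.O=[C:3]=[O:6]`: C4-N7 forms, while C4-C2, N7-O6 and C3-O1 break. That is one bond made and three lost, plus C2-O1 and O6-C3, which each rise to a double bond.

Start with the reactant, `CC(C)Oc1ccc([CH2:4][c:2]2[n:7][o:6][c:3](=O)[o:1]2)cc1`. Its five-membered ring runs C2, N7, O6, C3, O1 and back to C2. C3 carries a carbonyl oxygen outside the ring, unlabelled. C2 carries the methylene carbon C4, and C4 carries a phenyl ring with an isopropoxy group para to it.

Now atom by atom. N7 starts bonded to C2 and O6 and ends bonded to C2 and C4: it trades O6 for C4. C4 leaves C2, so the methylene group hops one atom along, from the ring carbon to the ring nitrogen next to it. C2 keeps N7 and O1. The link between that carbon and that nitrogen is drawn double on both sides of the arrow, and C2-O1 rises to a double bond, so C2 ends up with two double bonds. O1 parts from C3 and stays on C2. O6 parts from N7 and stays on C3, and O6-C3 rises to a double bond. With the unlabelled carbonyl oxygen, C3 also ends up with two double bonds.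

Cutting N7-O6 and C3-O1 splits the ring into two fragments. O6 and C3 leave as carbon dioxide, `O=C=O`. N7, C2 and O1 stay with C4 and give the isocyanate `CC(C)Oc1ccc([CH2:4][N:7]=[C:2]=[O:1])cc1`, with the chain C4, N7, C2, O1. The phenyl ring and the isopropoxy group are drawn unchanged on both sides.

All of this is one step, with one saddle point between the reactant and the two products. How high is it?

Energies are electronic, at B3LYP-D3(BJ)/def2-SVP; the barrier is counted from the minimum at the reactant end of the path; each number in a solvent rests on single points at the gas-phase geometries and is set against the gas phase; 0.5 kcal/mol or less counts as about the same. For this step the calculation finds a barrier of 36.7 kcal/mol in the gas phase. With the conductor-like model, acetonitrile raises the barrier by 0.8 kcal/mol; toluene raises it by 0.4 kcal/mol: the second counts as about the same as in the gas phase. With SMD, acetonitrile raises the barrier by 0.9 kcal/mol; toluene raises it by 0.5 kcal/mol: the second counts as about the same as in the gas phase. Which of the two continuum models is used, the conductor-like one or SMD, moves the barrier by no more than 0.5 kcal/mol for either solvent. By charge is meant the IAO charge. The labelled atoms as drawn are C2, N7, O6, C3 and O1, the ring atoms of the reactant, and C4, the methylene carbon; at them C4-N7 forms, C4-C2, N7-O6 and C3-O1 break, and C2-O1 and O6-C3 each rise to a double bond. Signs aside, the labelled atoms bear 0.34 e more charge at the transition state than at the reactant end of the path. Of every 100 steps computed alike whose labelled atoms bear over 0.10 e more charge, signs aside, at the transition state, acetonitrile in the conductor-like model lowers the barrier in 62, leaves it about the same in 21 and raises it in 17: this step is one of the 17 with the higher barrier; in SMD acetonitrile raises this step's barrier.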